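On the left of `c1ccc([C:11]2=[CH:13][CH:2]=[CH:7][CH2:10][CH2:8]2)nc1.[CH:4]#[CH:6]>>c1ccc(-[c:11]2[cH:8][cH:10][cH:7][cH:2][cH:13]2)nc1.[CH2:4]=[CH2:6]` the pyridine ring sits on C11, joined through its carbon next to the nitrogen. C11 is bonded to C8, one of the two saturated ring carbons that give up a hydrogen. The other one, C10, is bonded to C8 and to C7, and it carries no group besides its hydrogens. The double bonds of the six-membered ring as drawn are C11-C13 and C2-C7, with C13-C2 as the single bond between them. On the other molecule, C4 and C6 are the two carbons of the triple bond.

Across the arrow, H8 leaves C8 and ends on C6, and H10 leaves C10 and ends on C4. Two bonds to hydrogen form, H10-C4 and H8-C6, and two break, H10-C10 and C8-H8. The left ring ends as a benzene ring that still carries the pyridine ring on C11, and the triple bond ends as the double bond of ethylene.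

As drawn, from left to right, this step is a transfer of two hydrogens from a cyclohexadiene to an alkyne, drawn as one step.

The saddle point and the minima on both sides were optimised at B3LYP-D3(BJ)/def2-SVP, and every other level here is a single point on those geometries. What does moving to each of those levels do to the barrier? How high is the barrier at each one, and what reaction energy goes with it?

Energies are given in electronic energy at B3LYP-D3(BJ)/def2-SVP in the gas phase and a barrier is counted from the separated molecules, unless something else is named.

Shifts come first, starting with a change of basis set alone. Set against B3LYP-D3(BJ)/def2-SVP, B3LYP-D3(BJ)/6-31G(d)//B3LYP-D3(BJ)/def2-SVP raises the barrier, counted from the separated molecules, by 2.2 kcal/mol; both barriers are in electronic energy in the gas phase.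

Then a different functional, in two basis sets. Set against B3LYP-D3(BJ)/def2-SVP, M06-2X/6-311+G(d,p)//B3LYP-D3(BJ)/def2-SVP raises the barrier, counted from the separated molecules, by 10.1 kcal/mol; both barriers are in electronic energy in the gas phase. The second basis set of that pair comes next. Set against B3LYP-D3(BJ)/def2-SVP, M06-2X/def2-TZVP//B3LYP-D3(BJ)/def2-SVP raises the barrier, counted from the separated molecules, by 10.4 kcal/mol; both barriers are in electronic energy in the gas phase.

The remaining level brings a third functional. Set against B3LYP-D3(BJ)/def2-SVP, ωB97X-D/6-311+G(d,p)//B3LYP-D3(BJ)/def2-SVP raises the barrier, counted from the separated molecules, by 8.6 kcal/mol; both barriers are in electronic energy in the gas phase.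

Now the barriers themselves, in the same order, with the geometry's own level at the head. The barrier in electronic energy above the separated molecules in the gas phase, always with the saddle point and the minima on both sides as optimised at B3LYP-D3(BJ)/def2-SVP, comes to 21.5 kcal/mol at B3LYP-D3(BJ)/def2-SVP, 23.7 kcal/mol at B3LYP-D3(BJ)/6-31G(d), 31.6 kcal/mol at M06-2X/6-311+G(d,p), 31.9 kcal/mol at M06-2X/def2-TZVP and 30.1 kcal/mol at ωB97X-D/6-311+G(d,p).

Now the reaction energies, from the cyclohexadiene and the alkyne to the two products, in that order again. The geometry's own level gives a reaction energy of -53.8 kcal/mol in electronic energy between the separate, relaxed molecules of the two sides at B3LYP-D3(BJ)/def2-SVP in the gas phase. The change of basis set alone brings a reaction energy of -54.6 kcal/mol in electronic energy between the separate, relaxed molecules of the two sides at B3LYP-D3(BJ)/6-31G(d)//B3LYP-D3(BJ)/def2-SVP in the gas phase. The second functional comes with a reaction energy of -47.8 kcal/mol in electronic energy between the separate, relaxed molecules of the two sides at M06-2X/6-311+G(d,p)//B3LYP-D3(BJ)/def2-SVP in the gas phase. Its other basis set comes with a reaction energy of -48.7 kcal/mol in electronic energy between the separate, relaxed molecules of the two sides at M06-2X/def2-TZVP//B3LYP-D3(BJ)/def2-SVP in the gas phase. The third functional has a reaction energy of -49.6 kcal/mol in electronic energy between the separate, relaxed molecules of the two sides at ωB97X-D/6-311+G(d,p)//B3LYP-D3(BJ)/def2-SVP in the gas phase.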